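`CC(C)(C)[C:2]1=[CH:3][C@:10]2(C)[N:5]=[N:7][C@H:8]1[N:11]=[N:4]2`

On the drawing of the reactant, the bridgehead C10 carries a methyl group and the bridgehead C8 carries a hydrogen. The tert-butyl group stands on C2, the ring carbon next to C8, and C2 is double-bonded to C3. One nitrogen bridge has N5 double-bonded to N7, and the other has N4 double-bonded to N11. The reaction as drawn is `CC(C)(C)[C:2]1=[CH:3][C@:10]2(C)[N:5]=[N:7][C@H:8]1[N:11]=[N:4]2>>CC(C)(C)[c:2]1[cH:8][n:7][n:5][c:10](C)[cH:3]1.[N:11]#[N:4]`. As drawn, from left to right, this step is a retro-Diels-Alder loss of dinitrogen from the bicyclic adduct of an azine and an alkyne. Two bonds break, C10-N4 and N11-C8. N4 and N11 leave as `N#N`, and the six-membered ring of C2, C3, C10, N5, N7 and C8 stays behind as `Cc1cc(C(C)(C)C)cnn1`.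

The forecaster reasoned that both products should be very stable, so the step should run strongly downhill. It concluded that the transition state should be early. The forecaster reasoned that the more substituted C10 should carry partial radical or cationic character with more ease. So C10-N4 should yield first, and N11-C8 should follow within the same stage. The path should then run in one stage with no intermediate. The forecaster thought that adducts of this type should be fragile, and it guessed a figure for the barrier.

Now to the calculation. Unless something else is named, an energy here is an electronic energy at B3LYP-D3(BJ)/def2-SVP in the gas phase, and a barrier is counted from the minimum at the reactant end of the path. By bond order is meant the Wiberg bond order in the IAO basis.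

Take the two bridgehead bonds, C10-N4 and N11-C8: at 2% of the stretch of the path in which the bonds change the electronic energy at B3LYP-D3(BJ)/def2-SVP in the gas phase is 0.5 kcal/mol above the minimum at the reactant end of the path, with C10-N4 at 1.59 Å (bond order 0.83), N11-C8 at 1.57 Å (0.85).

Where does the transition state lie? The transition state comes at 15% of the stretch of the path in which the bonds change. The blind forecast that the transition state would be early holds: judged by how far the bond changes have come at the transition state, 23% on average (under 40% early, over 60% late), the transition state is early; the per cent of the stretch says where it lies on the way, which is another measure.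

And do the two bridgehead bonds change together or one after the other? The blind forecast that C10-N4 would change before N11-C8 along the path does not hold: along the path C10-N4 and N11-C8 change together. C10-N4 is half changed at 32% of the stretch of the path in which the bonds change, and N11-C8 is half changed at 34% of that stretch. The blind forecast that the path would run in one stage holds: along the path the bonds change in one stage.

For the height of the climb, the calculation gives a 2.3 kcal/mol barrier in electronic energy above the minimum at the reactant end of the path at ωB97M-V/def2-TZVP//B3LYP-D3(BJ)/def2-SVP in the gas phase. The path's own energies give a 1.4 kcal/mol barrier in electronic energy above the minimum at the reactant end of the path at B3LYP-D3(BJ)/def2-SVP in the gas phase. The blind forecast of 18.0 kcal/mol for the barrier in electronic energy above the minimum at the reactant end of the path at B3LYP-D3(BJ)/def2-SVP in the gas phase lies 16.6 kcal/mol over the calculated value.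

Turning back to C10-N4 and N11-C8, at 74% of the stretch of the path in which the bonds change the electronic energy at B3LYP-D3(BJ)/def2-SVP in the gas phase is 30.2 kcal/mol below the minimum at the reactant end of the path, with C10-N4 at 2.23 Å (bond order 0.11), N11-C8 at 2.23 Å (0.12). The point at 74% of that stretch is not the path's end: its energy stands 30.8 kcal/mol above the minimum at the product end of the path. The calculation finds a reaction energy of -61.0 kcal/mol in electronic energy between the minima at the two ends of the path at B3LYP-D3(BJ)/def2-SVP in the gas phase.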